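Which bonds have to be made and broken between the labelled atoms of `C/[N+:4]([CH2-:9])=[CH:1]\C#N.C[Se][CH:7]=[CH2:3]>>C[Se][C@@H:7]1[CH2:9][N:4](C)[C@@H:1](C#N)[CH2:3]1`, and what stands at those atoms on each side?

The step drawn here, read from left to right, is a 1,3-dipolar cycloaddition of an azomethine ylide to an alkene.

Two bonds form, C1-C3 and C9-C7, and both are new on the product side. No bond breaks as drawn: C3-C7, the double bond of the alkene, drops to a single bond, and the double bond between the ylide's nitrogen and its cyano-bearing carbon is single in the product. The left side holds two molecules. The ylide `C/[N+:4]([CH2-:9])=[CH:1]\C#N` carries a methyl group on N4, which has the formal positive charge; the formal negative charge stands on C9, a methylene end, and C1 bears one hydrogen and the cyano group. The alkene `C[Se][CH:7]=[CH2:3]` has a methylseleno group and one hydrogen on C7, and C3 is a methylene end. The right side is one neutral molecule, `C[Se][C@H:7]1[CH2:3][C@H:1](C#N)[N:4](C)[CH2:9]1`, a saturated five-membered ring with one nitrogen in it. Its ring runs N4, C1, C3, C7, C9 and back to N4, and neither N4 nor C9 has a formal charge there. C1 and C7 are stereocentres as drawn.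

A reaction energy is the difference between the separate, relaxed molecules of the two sides; all energies are electronic energies in the gas phase; both levels are run on one set of geometries, from B3LYP-D3(BJ)/def2-SVP.

This step's reaction energy reads -56.1 kcal/mol at B3LYP-D3(BJ)/def2-SVP and -50.6 kcal/mol at B3LYP-D3(BJ)/def2-TZVP; the shift is +5.5 kcal/mol.

Over 449 counted steps of this class, the median shift is +6.7 kcal/mol and eight of ten fall between +5.9 kcal/mol and +8.0 kcal/mol; this step, one of those counted, lies under that span.

For a further step in this class, the estimate of the reaction energy at B3LYP-D3(BJ)/def2-TZVP is the value at B3LYP-D3(BJ)/def2-SVP plus 6.7 kcal/mol, give or take 1.3 kcal/mol, as far as that span reaches from the median; such a margin covers the move from one level to the other and says nothing of the error left at the second.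

Worked on this step, -56.1 kcal/mol plus 6.7 kcal/mol makes -49.4 kcal/mol; the value computed at B3LYP-D3(BJ)/def2-TZVP is -50.6 kcal/mol; the difference, 1.2 kcal/mol, is inside the margin; since the margin is the span's longer side, a step beyond the end nearer the median can still lie inside it. This step's reaction energy is better taken from ωB97M-V/def2-TZVP, which on the same geometries gives -64.2 kcal/mol.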